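`Br[C:3]#[N+:6][O-:1].O=C1C=C(F)C(=O)[CH:4]=[CH:5]1`

The ring in which the bonds change has five atoms at the saddle point: O1, N6 and C3 from `Br[C:3]#[N+:6][O-:1]`, C4 and C5 from `O=C1C=C(F)C(=O)[CH:4]=[CH:5]1`. The first molecule is a linear chain with bromine on C3, a positive formal charge on N6 and a negative one on O1. The second is a six-membered ring with two carbonyl groups and two carbon-carbon double bonds. One of these carries the fluorine. The other is C4-C5, with a hydrogen on each end, and this is the one that reacts.

Reading the drawn structures forward: C3-C4 forms and O1-C5 forms, two new bonds in the same step. C3-N6 drops to a double bond. C4-C5 drops to a single bond. The product `O=C1C=C(F)C(=O)[C@H:4]2[C:3](Br)=[N:6][O:1][C@@H:5]12` then has a new five-membered ring fused onto the six-membered one along C4-C5, with bromine still on C3 and the fluorinated double bond untouched.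

Note to self on the set-up: the saddle point and the minima on both sides were optimised at B3LYP-D3(BJ)/def2-SVP in the gas phase, and every other level named below is a single point on those structures. The convention for everything that comes next: unless something else is named, an energy here is an electronic energy at B3LYP-D3(BJ)/def2-SVP in the gas phase, and a barrier is counted from the separated molecules.

What is open? How does the barrier of this one step differ when another level is named beside it? What does the dispersion term do to it? And what does the reaction energy look like at each level?

Shifts come ahead of the barriers, starting with the dispersion term: at B3LYP-D3(BJ)/def2-SVP, in electronic energy, the D3(BJ) dispersion term lowers the barrier, counted from the separated molecules, by 8.2 kcal/mol. Staying with the uncorrected kind and taking the other small basis set, set against B3LYP-D3(BJ)/def2-SVP, B3LYP/6-31G(d)//B3LYP-D3(BJ)/def2-SVP raises the barrier, counted from the separated molecules, by 6.1 kcal/mol, both in electronic energy in the gas phase. Next the second functional family with the geometry's own basis set: set against B3LYP-D3(BJ)/def2-SVP, PBE0-D3(BJ)/def2-SVP//B3LYP-D3(BJ)/def2-SVP moves the barrier, counted from the separated molecules, by 0.4 kcal/mol, which counts as about the same, both in electronic energy in the gas phase. Then this one again, now with the triple-zeta basis set: set against B3LYP-D3(BJ)/def2-SVP, PBE0-D3(BJ)/def2-TZVP//B3LYP-D3(BJ)/def2-SVP raises the barrier, counted from the separated molecules, by 2.4 kcal/mol, both in electronic energy in the gas phase.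

Now the barriers themselves as one line for later look-up: keeping the structures of the saddle point and of the minima on both sides as B3LYP-D3(BJ)/def2-SVP gave them, the barrier in electronic energy above the separated molecules in the gas phase is 2.6 kcal/mol at B3LYP-D3(BJ)/def2-SVP, 8.7 kcal/mol at B3LYP/6-31G(d), 10.8 kcal/mol at B3LYP/def2-SVP, 2.9 kcal/mol at PBE0-D3(BJ)/def2-SVP and 4.9 kcal/mol at PBE0-D3(BJ)/def2-TZVP.

Reaction energies get their own paragraph. At the geometry's own level the calculation gives a reaction energy in electronic energy between the separate, relaxed molecules of the two sides at B3LYP-D3(BJ)/def2-SVP in the gas phase that comes to -39.3 kcal/mol. With the dispersion term left out there is a reaction energy in electronic energy between the separate, relaxed molecules of the two sides at B3LYP/def2-SVP//B3LYP-D3(BJ)/def2-SVP in the gas phase that comes to -32.1 kcal/mol. The other small basis set yields a reaction energy in electronic energy between the separate, relaxed molecules of the two sides at B3LYP/6-31G(d)//B3LYP-D3(BJ)/def2-SVP in the gas phase that comes to -37.1 kcal/mol. For the second functional family I have a reaction energy in electronic energy between the separate, relaxed molecules of the two sides at PBE0-D3(BJ)/def2-SVP//B3LYP-D3(BJ)/def2-SVP in the gas phase that comes to -45.7 kcal/mol. The final entry is a reaction energy in electronic energy between the separate, relaxed molecules of the two sides at PBE0-D3(BJ)/def2-TZVP//B3LYP-D3(BJ)/def2-SVP in the gas phase that comes to -43.9 kcal/mol.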